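`c1ccc(C[NH2+:1][BH3-:3])cc1.[CH2:9]=[O:4]`

The question is which bonds change in this step and what sits at the reacting atoms. A benzyl group sits on N1, and next to N1 stands B3, which bears H3 and two further hydrogens: the reaction as drawn is `c1ccc(C[NH2+:1][BH3-:3])cc1.[CH2:9]=[O:4]>>c1ccc(C[NH:1][BH2:3])cc1.[CH3:9][OH:4]`. The step drawn here, read from left to right, is a transfer of two hydrogens from an amine borane to a carbonyl group. The amine borane carries four substituents on N1: the benzyl group, B3, H1 and one further hydrogen. N1 bears a formal positive charge and B3 a formal negative charge. The partner is formaldehyde, with two hydrogens on C9 and a double bond from C9 to O4. H1 passes from N1 to O4: H1-N1 breaks and H1-O4 forms. H3 passes from B3 to C9: B3-H3 breaks and H3-C9 forms. C9-O4 drops to a single bond. The products are methanol, whose C9 bears three hydrogens, and a neutral aminoborane with three bonds at N1 and three at B3. The geometries are those optimised in the gas phase, and a solvent model enters by single-point energies on them; barriers are told in electronic energy, at B3LYP-D3(BJ)/def2-SVP; the zero of every barrier is the separated molecules. From a conductor-like polarizable continuum model of acetonitrile to the SMD (solvation model based on density) continuum model of acetonitrile this step's barrier goes from 3.4 kcal/mol to 4.3 kcal/mol: the change of model shifts the barrier by +0.9 kcal/mol. Among the steps counted for the class, 292 in all, the median shift of the barrier is +1.4 kcal/mol; eight of ten lie between +1.1 kcal/mol and +1.6 kcal/mol; this step belongs to those counted and lies below that span. As for a further step of this class, add 1.4 kcal/mol to the value in the conductor-like model of acetonitrile, and the result estimates that step's barrier in the SMD model of acetonitrile; the margin on that is 0.3 kcal/mol (so far does the span reach from its median); the margin tells how well the one model's barrier can stand in for the other's, nothing on either model's accuracy. For the step at hand, 3.4 kcal/mol plus 1.4 kcal/mol gives 4.8 kcal/mol, beside 4.3 kcal/mol computed in the SMD model of acetonitrile, a distance of 0.5 kcal/mol, outside the margin; the barrier in the conductor-like model of acetonitrile, left as it is, lies 0.9 kcal/mol from the value computed in the SMD model of acetonitrile. On the same geometries the more reliable ωB97M-V/def2-TZVP puts this step's gas-phase barrier 7.1 kcal/mol higher than B3LYP-D3(BJ)/def2-SVP does.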